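`C[O:8][C@@:6](C)(O)/[C:1](N)=[N:2]/O`

What has to happen to the bonds? C6-N2 forms, C1-O8 forms, and C6-O8 breaks. The whole step is `C[O:8][C@@:6](C)(O)/[C:1](N)=[N:2]/O>>C[O:8][C@@:1]1(N)[N:2](O)[C@:6]1(C)O`.

Read the reactant `C[O:8][C@@:6](C)(O)/[C:1](N)=[N:2]/O` atom by atom. C6 carries a methyl group, a hydroxyl group and the methoxy oxygen O8, and it is bonded to C1. C1 carries the amino group and is drawn with a double bond to N2, which in turn bears a hydroxyl group. In the product `C[O:8][C@@:1]1(N)[N:2](O)[C@:6]1(C)O` the methoxy group stands on C1, and N2 is bonded to both carbons, so C1, N2 and C6 make a three-membered ring. C1-N2 drops to a single bond. The methoxy oxygen moves from one carbon to its neighbour while the nitrogen bridges the two. At the saddle point the reacting atoms C1, N2, C6 and O8 form a ring of four atoms.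

That much the drawings tell. They give no energy. How high is the barrier? And, the question a sceptic must put to any such number, how much of it belongs to the molecule and how much to the level at which it was evaluated? Before any value can be read, the convention has to be fixed: the level is B3LYP-D3(BJ)/def2-SVP in the gas phase and the energies are given in electronic energy, unless something else is named; a barrier is counted from the minimum at the reactant end of the path. The saddle point and the minima on both sides were optimised there; the other levels are single points on those structures.

What does each change of level do to the barrier? Start with the nearest neighbour by name, where in electronic energy in the gas phase, the change from B3LYP-D3(BJ)/def2-SVP to B3LYP/def2-SVP//B3LYP-D3(BJ)/def2-SVP moves the barrier, counted from the minimum at the reactant end of the path, by 0.1 kcal/mol, which counts as about the same. Then comes a level that differs in both parts of its name: in electronic energy in the gas phase, the change from B3LYP-D3(BJ)/def2-SVP to M06-2X/def2-TZVP//B3LYP-D3(BJ)/def2-SVP raises the barrier, counted from the minimum at the reactant end of the path, by 9.7 kcal/mol. The third level is reached in the same way, and in electronic energy in the gas phase, the change from B3LYP-D3(BJ)/def2-SVP to ωB97M-V/def2-TZVP//B3LYP-D3(BJ)/def2-SVP raises the barrier, counted from the minimum at the reactant end of the path, by 6.0 kcal/mol.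

With the shifts known, which barriers stand behind them? The starting value, according to the calculation, is a barrier in electronic energy above the minimum at the reactant end of the path at B3LYP-D3(BJ)/def2-SVP in the gas phase that comes to 53.2 kcal/mol. For the nearest neighbour the calculation gives a barrier in electronic energy above the minimum at the reactant end of the path at B3LYP/def2-SVP//B3LYP-D3(BJ)/def2-SVP in the gas phase that comes to 53.1 kcal/mol. Next in the same order, it gives a barrier in electronic energy above the minimum at the reactant end of the path at M06-2X/def2-TZVP//B3LYP-D3(BJ)/def2-SVP in the gas phase that comes to 62.9 kcal/mol. For the remaining level it gives a barrier in electronic energy above the minimum at the reactant end of the path at ωB97M-V/def2-TZVP//B3LYP-D3(BJ)/def2-SVP in the gas phase that comes to 59.2 kcal/mol.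

One question is still open: where does the product end of the path lie, and does that number move with the level as well? The geometry's own level yields a reaction energy in electronic energy between the minima at the two ends of the path at B3LYP-D3(BJ)/def2-SVP in the gas phase that comes to 30.8 kcal/mol. Its neighbour yields a reaction energy in electronic energy between the minima at the two ends of the path at B3LYP/def2-SVP//B3LYP-D3(BJ)/def2-SVP in the gas phase that comes to 30.2 kcal/mol. Then the calculation gives a reaction energy in electronic energy between the minima at the two ends of the path at M06-2X/def2-TZVP//B3LYP-D3(BJ)/def2-SVP in the gas phase that comes to 29.8 kcal/mol. To close the series it gives a reaction energy in electronic energy between the minima at the two ends of the path at ωB97M-V/def2-TZVP//B3LYP-D3(BJ)/def2-SVP in the gas phase that comes to 30.4 kcal/mol.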